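Student: What happens, bond by bond, when this alkyne meets this borane?

Tutor: Let us begin with the drawing and see what sits on each reacting atom. The alkyne is `CC(C)(C1CC1)[C:9]#[CH:5]`. Its triple bond joins C5 and C9. C5 is the end of the chain and carries a single hydrogen of its own. C9 carries no hydrogen; its other neighbour is a carbon that bears two methyl groups and a cyclopropyl group. The borane is `C1CO[BH:8]O1`. Its boron, B8, carries the hydrogen H8 and two oxygens, and those oxygens are tied to each other through a bridge of two carbons, so B8 sits in a ring.

The whole step is drawn as `CC(C)(C1CC1)[C:9]#[CH:5].C1CO[BH:8]O1>>CC(C)(C1CC1)/[CH:9]=[CH:5]/[B:8]1OCCO1`. As drawn, from left to right, this step is a hydroboration of an alkyne by a free monomeric borane, boron and hydrogen adding to one side over four centres.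

Now compare the two sides of the arrow. On the right, B8 stands on C5 and the former H8 stands on C9. So C5-B8 forms, C9-H8 forms and B8-H8 breaks: two bonds form and one breaks. C5-C9 is drawn triple on the left and double on the right. The methyl groups, the cyclopropyl group and the ring around B8 appear on both sides as drawn.

Now for the path itself. For what comes next, here the level is B3LYP-D3(BJ)/def2-SVP in the gas phase, energies are told in electronic energy and a barrier is measured from the complex of the two partners, save where something else is named. In the same way, the bond orders are of Wiberg's kind, in the IAO basis.

Where on the path does the transition state lie? The transition state is reached at 40% of the stretch of the path in which the bonds change. The atoms to look at there are C5, B8, H8 and C9. In the calculation, the point at 40% of the stretch of the path in which the bonds change has an electronic energy at B3LYP-D3(BJ)/def2-SVP in the gas phase of 36.3 kcal/mol above the complex of the two partners, with 1.75 Å for C5-B8 (bond order 0.55), 1.73 Å for C9-H8 (0.15), 1.26 Å for B8-H8 (0.69).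

How high does the path climb? The calculation finds a barrier of 36.3 kcal/mol in electronic energy above the complex of the two partners at B3LYP-D3(BJ)/def2-SVP in the gas phase. Right beside it stands a barrier of 36.5 kcal/mol in electronic energy above the complex of the two partners at ωB97M-V/def2-TZVP//B3LYP-D3(BJ)/def2-SVP in the gas phase.

How far have the three bonds come at that transition state? The three forming and breaking bonds have made 33% of their change in bond order at the transition state, on average: by that measure (under 40% early, over 60% late) it is early; where it lies on the way, in per cent of the stretch, is another measure. Along the path the bonds change in one stage.

Stay with H8, which passes from B8 to C9, and then look at C5-B8 beside it. Along the path, the point at 98% of the stretch of the path in which the bonds change has an electronic energy at B3LYP-D3(BJ)/def2-SVP in the gas phase of 13.9 kcal/mol below the complex of the two partners, with 1.53 Å for C5-B8 (bond order 0.96), 1.10 Å for C9-H8 (0.88), 1.97 Å for B8-H8 (0.04). The point at 98% of that stretch is not the path's end: its energy stands 31.1 kcal/mol above the minimum at the product end of the path. The step has a reaction energy of -45.0 kcal/mol in electronic energy between the minima at the two ends of the path at B3LYP-D3(BJ)/def2-SVP in the gas phase.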